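I start with what is drawn. The reactant is `COC(=O)C[C:2](=[CH2:7])[CH2:5][O:8][C:9](OC)=[CH2:3]`. C9 carries a methoxy group and the terminal methylene C3. O8 links C9 to the methylene C5. C5 sits on C2, and C2 carries the terminal methylene C7 and a methylene arm that ends in a methyl ester. The product is `COC(=O)C[C:2]([CH2:7][CH2:3][C:9](OC)=[O:8])=[CH2:5]`.

Now the bonds. C3-C7 forms. O8-C5 breaks. C9-O8 rises to a double bond, and C5-C2 rises to a double bond. C3-C9 drops to a single bond, and C2-C7 drops to a single bond. The reacting atoms form a ring of six atoms at the transition state, and its shape is a chair.

What would one expect from this alone? The forecaster reasoned that the methoxy group on C9 should bring the barrier below that of an unsubstituted allyl vinyl ether. It thought that the arm on C2 would leave the barrier essentially unchanged. For the reaction energy, the forecaster argued that trading a carbon-carbon double bond for an ester carbonyl should release a lot of energy.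

I need a convention before any number: energies are given in electronic energy at ωB97M-V/def2-TZVP//B3LYP-D3(BJ)/def2-SVP in the gas phase, unless something else is named, and a barrier is counted from the reactant at its lowest located minimum. In that convention the saddle point has a barrier in electronic energy above the reactant at its lowest located minimum at ωB97M-V/def2-TZVP//B3LYP-D3(BJ)/def2-SVP in the gas phase that comes to 24.3 kcal/mol. On the height of the climb, the blind forecast of 25.0 kcal/mol for the barrier in electronic energy above the reactant at its lowest located minimum at ωB97M-V/def2-TZVP//B3LYP-D3(BJ)/def2-SVP in the gas phase came out 0.7 kcal/mol too high, which counts as a hit. The blind forecast of -26.0 kcal/mol for the reaction energy in electronic energy between the separate, relaxed molecules of the two sides at ωB97M-V/def2-TZVP//B3LYP-D3(BJ)/def2-SVP in the gas phase came out 10.3 kcal/mol too high.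

That was one kind of energy. I go through the others. Zero-point energy is the vibrational energy that a molecule keeps even in its lowest vibrational state. With it added, the calculation gives a barrier in electronic energy with zero-point energy above the reactant at its lowest located minimum at ωB97M-V/def2-TZVP//B3LYP-D3(BJ)/def2-SVP in the gas phase that comes to 23.1 kcal/mol. Next is the enthalpy, and going from electronic energy to enthalpy at B3LYP-D3(BJ)/def2-SVP in the gas phase lowers the barrier, counted from the reactant at its lowest located minimum, by 1.4 kcal/mol. Then the free energy, where going from electronic energy to free energy (harmonic, 1 atm) at B3LYP-D3(BJ)/def2-SVP in the gas phase moves the barrier, counted from the reactant at its lowest located minimum, by 0.7 kcal/mol, which counts as about the same. With the other treatment of the low modes I get a barrier in free energy (low modes after Grimme, 1 atm) above the reactant at its lowest located minimum at ωB97M-V/def2-TZVP//B3LYP-D3(BJ)/def2-SVP in the gas phase that comes to 23.3 kcal/mol. The standard state is the remaining setting, and there I find a barrier in free energy (harmonic, 1 M) above the reactant at its lowest located minimum at ωB97M-V/def2-TZVP//B3LYP-D3(BJ)/def2-SVP in the gas phase that comes to 23.6 kcal/mol.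

One question is left: from where do I count? The path has its own starting point, and from it the same saddle point has a barrier in electronic energy above the minimum at the reactant end of the path at ωB97M-V/def2-TZVP//B3LYP-D3(BJ)/def2-SVP in the gas phase that comes to 21.0 kcal/mol.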